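`Br[C:4]#[N+:7][O-:2].C/[CH:9]=[CH:8]/c1ccc(C(F)(F)F)cc1`

The bonds to be made are C4-C8 and O2-C9 in `Br[C:4]#[N+:7][O-:2].C/[CH:9]=[CH:8]/c1ccc(C(F)(F)F)cc1>>C[C@@H:9]1[O:2][N:7]=[C:4](Br)[C@H:8]1c1ccc(C(F)(F)F)cc1`. Two bonds form, and no atom leaves either partner. On the left, C4 carries the bromine atom and is triply bonded to N7, which carries O2. On the right, C4-N7 is drawn as a double bond. C8 bears the aromatic ring with its trifluoromethyl group, C9 bears the methyl group, and C8-C9 drops to a single bond. The step drawn here, read from left to right, is a 1,3-dipolar cycloaddition of a nitrile oxide to an alkene.

What shape do the reacting atoms take at the saddle point? They form a ring of five atoms: O2, N7, C4, C8 and C9. This saddle point and the minima on both sides were optimised at B3LYP-D3(BJ)/def2-SVP in the gas phase.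

How high does that saddle point stand at the level of its own geometry, and how much energy separates the two sides of the step? Unless something else is named, an energy here is an electronic energy at B3LYP-D3(BJ)/def2-SVP in the gas phase and a barrier is counted from the separated molecules. The calculation gives a 4.3 kcal/mol barrier above the separated molecules, in electronic energy at B3LYP-D3(BJ)/def2-SVP in the gas phase. For the whole step, the structures yield a reaction energy that comes to -48.9 kcal/mol between the separate, relaxed molecules of the two sides, in electronic energy at B3LYP-D3(BJ)/def2-SVP in the gas phase.

What becomes of these numbers at B3LYP-D3(BJ)/6-31G(d), taken as a single point on the structures already optimised? In electronic energy in the gas phase, the change from B3LYP-D3(BJ)/def2-SVP to B3LYP-D3(BJ)/6-31G(d)//B3LYP-D3(BJ)/def2-SVP lowers the barrier, counted from the separated molecules, by 2.5 kcal/mol. Across the whole step stands a reaction energy that comes to -54.8 kcal/mol between the separate, relaxed molecules of the two sides, in electronic energy at B3LYP-D3(BJ)/6-31G(d)//B3LYP-D3(BJ)/def2-SVP in the gas phase. The saddle point carries a 1.8 kcal/mol barrier above the separated molecules, in electronic energy at B3LYP-D3(BJ)/6-31G(d)//B3LYP-D3(BJ)/def2-SVP in the gas phase, and also a 9.8 kcal/mol barrier above the complex of the two partners, in electronic energy at B3LYP-D3(BJ)/6-31G(d)//B3LYP-D3(BJ)/def2-SVP in the gas phase. One caution: in a basis of this size each partner borrows the other's basis functions once the two are close, which lowers the complex and the transition state by a few kcal/mol against the separated molecules (basis-set superposition).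

One more level remains to be asked about. What number does ωB97X-D/def2-SVP put on this saddle point, again as a single point on the structures already optimised? Here the saddle point carries an 8.7 kcal/mol barrier above the separated molecules, in electronic energy at ωB97X-D/def2-SVP//B3LYP-D3(BJ)/def2-SVP in the gas phase. In electronic energy in the gas phase, the change from B3LYP-D3(BJ)/def2-SVP to ωB97X-D/def2-SVP//B3LYP-D3(BJ)/def2-SVP raises the barrier, counted from the separated molecules, by 4.4 kcal/mol. The two sides of the step then stand apart by a reaction energy that comes to -55.3 kcal/mol between the separate, relaxed molecules of the two sides, in electronic energy at ωB97X-D/def2-SVP//B3LYP-D3(BJ)/def2-SVP in the gas phase.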